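`C=CC[N+:3](=[CH2:6])[O-:4].FC(F)(F)C(F)(F)[CH:8]=[CH2:9]`

To make C6-C9 and O4-C8, start from the drawing: `C=CC[N+:3](=[CH2:6])[O-:4].FC(F)(F)C(F)(F)[CH:8]=[CH2:9]>>C=CC[N:3]1[CH2:6][CH2:9][C@H:8](C(F)(F)C(F)(F)F)[O:4]1`. As drawn, from left to right, this step is a 1,3-dipolar cycloaddition of a nitrone to an alkene.

The left side shows two molecules. In the nitrone, N3 has three partners: the methylene carbon C6, joined by a double bond; O4, joined by a single bond; and an allyl group. The formal positive charge stands on N3 and the formal negative charge on O4. The alkene has its double bond between C8 and C9. C9 is a methylene end with two hydrogens. C8 has one hydrogen and the pentafluoroethyl group, a two-carbon unit with two fluorines on the carbon bonded to C8 and three on the outer carbon.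

The right side shows one neutral molecule with a saturated ring of five atoms. Going round it, the order is N3, C6, C9, C8, O4, and then back to N3. C6-C9 is a new bond, which pairs the methylene carbon of the nitrone with the methylene end of the alkene. O4-C8 is the other new bond, and it places the nitrone oxygen on the carbon that has the pentafluoroethyl group. What disappears from the drawing is the pair of double bonds: C6-N3 drops to a single bond, and C9-C8 drops to a single bond. The formal charges on N3 and O4 are gone as well. C6 and C9 are ring methylene carbons, and C8 is a stereocentre, drawn with one defined configuration.

The geometries come from B3LYP-D3(BJ)/def2-SVP and stay the same at both levels; all energies are electronic energies in the gas phase; reaction energies are differences between the separate, relaxed molecules of the two sides. This step's reaction energy reads -27.5 kcal/mol at B3LYP/def2-SVP and -34.9 kcal/mol at B3LYP-D3(BJ)/def2-SVP, a shift of -7.4 kcal/mol. Over 482 counted steps of this class, the shift has a median of -7.4 kcal/mol, eight of ten from -9.0 kcal/mol to -6.1 kcal/mol; this step is among those counted and lies inside that span. For a further step in this class, the estimate of the reaction energy at B3LYP-D3(BJ)/def2-SVP is the value at B3LYP/def2-SVP less 7.4 kcal/mol, give or take 1.6 kcal/mol (how far the span above reaches from its median); the margin is on the shift between the two levels alone, not on how accurate either level is. Worked on this step, -27.5 kcal/mol less 7.4 kcal/mol makes -34.9 kcal/mol: the value at B3LYP-D3(BJ)/def2-SVP, to the tenth.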